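`C[C@H:9]1[CH2:4][C:2](c2ccncc2)=[N:7]1>>C/[CH:9]=[N:7]\[C:2](c1ccncc1)=[CH2:4]`

`C[C@@H:9]1[CH2:4][C:2](CC#N)=[N:7]1>>C/[CH:9]=[N:7]\[C:2](CC#N)=[CH2:4]`

The pair shown is made of two reactions of a single class: from left to right as drawn, a four-electron ring opening of a 1-azetine each time.

The 4-pyridyl member and the cyanomethyl member start from the same four-membered ring of three carbons and one nitrogen, with one double bond in the ring and a methyl group on one ring carbon. On the left-hand side of each reaction, C2 is double-bonded to N7, N7 is single-bonded to C9, C9 bears the methyl group and is bonded to C4, and C4 is a methylene bonded to C2. The right-hand side of each reaction has an open chain in place of the azetine ring: a methylene end at C4, then C2, N7 and C9, with the methyl group on C9. The C4-C9 bond breaks. C4-C2 rises to a double bond, N7-C9 rises to a double bond, and C2-N7 drops to a single bond. The one group that is changed sits on C2, an atom whose bonds change, on both sides of the reaction. In the 4-pyridyl member, that group is a pyridine ring joined through the carbon opposite its nitrogen. In the cyanomethyl member, it is a methylene bearing a cyano group.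

One definition serves both members: right-hand side less left-hand side, taken between the reactant and the product, each at its lowest located minimum; lower means further towards the negative; at 1.0 kcal/mol or less apart, two reaction energies are too close to call; the four numbers rest on the structures optimised at B3LYP-D3(BJ)/def2-SVP; gas phase and electronic energy are common to the four reaction energies.

The reaction energies at M06-2X/def2-TZVP are -1.1 kcal/mol (the 4-pyridyl member) and -3.7 kcal/mol (the cyanomethyl member): a difference of 2.6 kcal/mol, and the cyanomethyl member lies lower.

Taken at ωB97M-V/def2-TZVP, the reaction energy is 0.8 kcal/mol in the 4-pyridyl member's case and -1.9 kcal/mol in the cyanomethyl member's; the two differ by 2.7 kcal/mol, with the cyanomethyl member the lower.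

The difference, the cyanomethyl member's reaction energy less the 4-pyridyl member's, is what a formal exchange would cost or give: the cyanomethyl member's reaction forwards together with the 4-pyridyl member's backwards.

On going from M06-2X/def2-TZVP to ωB97M-V/def2-TZVP the reaction energy of the 4-pyridyl member shifts by +1.9 kcal/mol, the one of the cyanomethyl member by +1.8 kcal/mol; the difference between the two changes by 0.1 kcal/mol, from -2.6 kcal/mol to -2.7 kcal/mol.

For 399 pairs from 336 reactions of the class, a reaction energy shifts by 2.1 kcal/mol in the median, a difference by 0.2 kcal/mol (sizes only); eight in ten differences change by 0.6 kcal/mol at most; a lower member can be named at M06-2X/def2-TZVP in 296 pairs: at ωB97M-V/def2-TZVP the same member is lower in 273, the other in none, and the call is too close in 23; this pair is part of that count.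

Given a further pair from this class, the difference at ωB97M-V/def2-TZVP can be put equal to the one at M06-2X/def2-TZVP, a rule that is off by 0.6 kcal/mol or less eight times out of ten; the ranking is kept in 273 of 296 ranked pairs; the 0.2 kcal/mol of a difference compares with 2.1 kcal/mol for a reaction energy on its own: at least double; the 0.6 kcal/mol reflects how the differences scatter, not how accurate either level is.

The rule, applied to this pair, misses by 0.1 kcal/mol, within the 0.6 kcal/mol allowed; the cyanomethyl member stays the lower member, at M06-2X/def2-TZVP and at ωB97M-V/def2-TZVP.

How often such an estimate holds was counted on some computed cases of the class; for further cases it may hold less often.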